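`[Br-:3].FC(F)(F)[CH2:2][Br:5]`

Two bonds to handle. Br3-C2 forms. C2-Br5 breaks. That is the whole change, and I write it down as `[Br-:3].FC(F)(F)[CH2:2][Br:5]>>FC(F)(F)[CH2:2][Br:3].[Br-:5]`.

I look at the partners. One is the bare anion `[Br-:3]`. The other is `FC(F)(F)[CH2:2][Br:5]`, a methylene carbon that carries a bromine on one side and a trifluoromethyl group on the other. The products are `FC(F)(F)[CH2:2][Br:3]` and `[Br-:5]`. Drawn without labels, both sides are the same pair of species. One bromide comes in, one bromide goes out.

My questions. How high is the saddle point between these two identical sides? And which number do I mean when I say "the barrier"?

I fix a convention now: unless something else is named, an energy here is an electronic energy at ωB97M-V/def2-TZVP on geometries from B3LYP-D3(BJ)/ma-def2-SVP (with p functions on hydrogen) in a conductor-like polarizable continuum model of acetonitrile, and a barrier is counted from the separated molecules; the geometries were optimised in that medium too.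

In that convention the calculation finds a 28.2 kcal/mol barrier in electronic energy above the separated molecules at ωB97M-V/def2-TZVP//B3LYP-D3(BJ)/ma-def2-SVP (with p functions on hydrogen) in a conductor-like polarizable continuum model of acetonitrile. That is my starting number.

Now I change the kind of energy, one move at a time. The vibrational ground state comes in, and going from electronic energy to electronic energy with zero-point energy at B3LYP-D3(BJ)/ma-def2-SVP (with p functions on hydrogen) in a conductor-like polarizable continuum model of acetonitrile moves the barrier, counted from the separated molecules, by 0.8 kcal/mol, which counts as about the same. The thermal terms come next, and going from electronic energy to enthalpy at B3LYP-D3(BJ)/ma-def2-SVP (with p functions on hydrogen) in a conductor-like polarizable continuum model of acetonitrile moves the barrier, counted from the separated molecules, by 1.0 kcal/mol, which counts as about the same.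

Then the quantity that goes into a rate. The free energy of activation is the free energy of the saddle point, with its one imaginary mode left out, minus the free energy of the starting species at a chosen temperature and standard state.

For this step, going from electronic energy to free energy (harmonic, 1 atm) at B3LYP-D3(BJ)/ma-def2-SVP (with p functions on hydrogen) in a conductor-like polarizable continuum model of acetonitrile raises the barrier, counted from the separated molecules, by 6.2 kcal/mol. With that correction I hold a 34.4 kcal/mol barrier in free energy (harmonic, 1 atm) above the separated molecules at ωB97M-V/def2-TZVP//B3LYP-D3(BJ)/ma-def2-SVP (with p functions on hydrogen) in a conductor-like polarizable continuum model of acetonitrile.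

The standard state is a choice too. At the other one the computed value is a 32.5 kcal/mol barrier in free energy (harmonic, 1 M) above the separated molecules at ωB97M-V/def2-TZVP//B3LYP-D3(BJ)/ma-def2-SVP (with p functions on hydrogen) in a conductor-like polarizable continuum model of acetonitrile.

Next, the level of theory, on the same geometries. Side by side, with the saddle point and the minima on both sides kept as optimised at B3LYP-D3(BJ)/ma-def2-SVP (with p functions on hydrogen), the barrier in electronic energy above the separated molecules in a conductor-like polarizable continuum model of acetonitrile comes to 22.7 kcal/mol at B3LYP-D3(BJ)/ma-def2-SVP (with p functions on hydrogen), 21.7 kcal/mol at B3LYP-D3(BJ)/def2-TZVP, 24.9 kcal/mol at PBE0-D3(BJ)/def2-TZVP and 28.2 kcal/mol at ωB97M-V/def2-TZVP. I note the four values and pass no judgement on them.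

One variation is still open, the treatment of the low modes. What does the free energy barrier become with it? I end with a 34.9 kcal/mol barrier in free energy (low modes after Grimme, 1 atm) above the separated molecules at ωB97M-V/def2-TZVP//B3LYP-D3(BJ)/ma-def2-SVP (with p functions on hydrogen) in a conductor-like polarizable continuum model of acetonitrile.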